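The forecaster could see the two drawn structures, the list of bonds that change, and the name of the method. It could see no energy, no distance and no bond order from the calculation.

The reactant is `C=[C:5](/[CH:6]=[O+:2]\[CH-:4]C)[CH3:3]` and the product is `C=[C:5]=[CH:6][O:2][CH:4](C)[CH3:3]`. In the reactant, O2 carries a formal positive charge and C4 a formal negative one; in the product neither atom is charged. The methyl carbon C3 is bonded to C5 in the reactant and to C4 in the product. C3-C5 breaks and C4-C3 forms. Counting round from C3 through C5, C6, O2 and C4 gives a ring of five atoms at the saddle point. In the drawing C6-C5 rises to a double bond, so that C5 sits at the middle of an allene; C6-O2 drops to a single bond, and C4-O2 is a single bond on both sides.

The forecaster reasoned that a methyl group migrates poorly over a long span, because its carbon could not spread its bonding well over two partners. It therefore expected both partial bonds at the transition state to be long. It also expected the breaking bond to be slightly the shorter of the two, since the departing carbon was thought to keep hold of the electron density.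

On the position of the transition state, the forecaster argued that a charged reactant giving a neutral product should make the step strongly downhill, so that the saddle point should not come late. It reasoned that bending the chain into a ring and stretching a carbon-carbon bond should keep it from being very early, and it guessed a central one.

For the barrier, the forecaster thought that cancelling the two charges would push the step forward. It expected the methyl bridge over the five-membered ring to cost something, and it guessed a moderate height.

Now the geometry of the calculation. The saddle point shows lengths of 1.98 Å for C3-C5 and 2.10 Å for C4-C3 at the transition state. A note on terms comes next: by bond order is meant the Wiberg bond order in the IAO basis, by charge the IAO charge, at B3LYP-D3(BJ)/def2-SVP on the data set's geometries. At the methyl carbon the calculation gives a bond order of 0.51 for C3-C5 at the transition state and a bond order of 0.48 for C4-C3. On how far each has come: C3-C5 has made 49% of its change in bond order, and C4-C3 has made 47% of its change in bond order. Two other bonds of the ring show a bond order of 1.55 for C6-C5 and a bond order of 1.11 for C4-O2. The charges come out as -0.42 e on C3 and 0.07 e on C4.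

With the geometry in hand, the question is how high the saddle point stands. For what comes next, the level is B3LYP-D3/TZVP in the gas phase and the energies are given in electronic energy, unless something else is named; a barrier is counted from the reactant as the data set optimised it on its own. The RGD1 data set reports no path followed from this saddle point at a DFT level; it assigned the saddle point to this reaction with a trained classifier; the energies, at B3LYP-D3/TZVP, are the set's own, and the bond orders and charges are ours, at B3LYP-D3(BJ)/def2-SVP on the set's geometries. The data set lists this step in the opposite direction: the side told here as the reactant is the one that it lists as the product, and the barrier told here is counted from the data set's own energies of the saddle point and of that side.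

For the methyl shift the calculation gives a 46.4 kcal/mol barrier in electronic energy at B3LYP-D3/TZVP in the gas phase (above the reactant as the data set optimised it on its own). Between the two sides it gives a reaction energy in electronic energy at B3LYP-D3/TZVP in the gas phase (between the molecules of the two sides, each as the data set optimised it on its own) that comes to -28.5 kcal/mol. The way back from the allenyl ether has a reverse barrier of 74.9 kcal/mol in electronic energy at B3LYP-D3/TZVP in the gas phase (above the product as the data set optimised it on its own).

That leaves the verdicts, item by item. On the breaking bond: the blind forecast of 2.15 Å for C3-C5 at the transition state came out 0.17 Å too long. On the forming bond: the forecast of 2.25 Å for C4-C3 came out 0.15 Å too long, which counts as a hit. On the position of the saddle point: the blind forecast that the transition state would be central holds: the saddle point is central. On the height of the barrier: the blind forecast of 22.0 kcal/mol for the barrier in electronic energy at B3LYP-D3/TZVP in the gas phase (above the reactant as the data set optimised it on its own) came out 24.4 kcal/mol too low.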